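`O=[C:5]1[CH2:8]/[C:3](=C\c2ccccn2)[O:7]1>>O=[C:5]=[O:7].C(c1ccccn1)=[C:3]=[CH2:8]`

`O=[C:5]1[CH2:8]/[C:3](=C\OC(F)(F)F)[O:7]1>>O=[C:5]=[O:7].FC(F)(F)OC=[C:3]=[CH2:8]`

Read from left to right, both reactions drawn here are of one class: each is a loss of carbon dioxide from a 4-alkylidene beta-lactone to an allene.

The same four-membered ring lies at the centre of the 2-pyridyl member and the trifluoromethoxy member. It runs from the carbonyl carbon C5 through the methylene carbon C8 and the ring carbon C3 to the ring oxygen O7, which closes back onto C5. Outside the ring, C5 carries its carbonyl oxygen, and C3 is double-bonded to a methine carbon. In both reactions C8-C5 and O7-C3 break, and the ring falls into two fragments. C5-O7 rises to a double bond, and C5 leaves with its two oxygens as carbon dioxide. C8-C3 rises to a double bond, and C3 keeps its double bond to the methine carbon. The one group that changes stands on this methine carbon, an atom next to C3 that neither gains nor loses a bond as drawn. In the 2-pyridyl member it is a pyridine ring, attached through the carbon beside the ring nitrogen. In the trifluoromethoxy member it is an oxygen bearing a trifluoromethyl group. Each reaction gives carbon dioxide and an allene, with C8 as its methylene end and the group of that member on its opposite end.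

The level B3LYP-D3(BJ)/def2-SVP and the gas phase apply to every barrier here; either member's barrier starts from the reactant at its lowest located minimum; both kinds of energy rest on the geometries computed at B3LYP-D3(BJ)/def2-SVP, and the harmonic frequencies are computed there too; at 1.0 kcal/mol or less a gap counts as too close to call; a free energy here means 298.15 K and an ideal gas at 1 atm for every molecule.

The 2-pyridyl member comes to a barrier of 51.8 kcal/mol in electronic energy, the trifluoromethoxy member to one of 52.3 kcal/mol, a gap of 0.5 kcal/mol: too close to call.

In free energy one finds a barrier of 47.4 kcal/mol for the 2-pyridyl member and of 48.8 kcal/mol for the trifluoromethoxy member: the two lie 1.4 kcal/mol apart, and the 2-pyridyl member has the lower barrier.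

From electronic energy to free energy the 2-pyridyl member's barrier moves by -4.4 kcal/mol and the trifluoromethoxy member's by -3.5 kcal/mol; the trifluoromethoxy member's barrier less the 2-pyridyl member's makes a gap of +0.5 kcal/mol before the change and of +1.4 kcal/mol after, a move of 0.9 kcal/mol.

With 59 pairs of 50 reactions of this class counted, the median size of a barrier's move is 4.0 kcal/mol, that of a gap's move 0.6 kcal/mol; 0.8 kcal/mol or less is the move of eight gaps in ten; among the 42 pairs with a called gap in electronic energy the order is the same in free energy for 38, the other way round for none and too close to call for 4; this pair is among those counted.

Where a further pair of the class comes in, take the gap in electronic energy as the estimate of the gap in free energy, usually to within 0.8 kcal/mol; a barrier by itself moves by 4.0 kcal/mol in the median, at least twice as far as a gap (0.6 kcal/mol); how true the harmonic treatment is lies outside these numbers.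

This pair's gap moves by 0.9 kcal/mol, beyond the allowance of 0.8 kcal/mol; in electronic energy the two are too close to call; in free energy the 2-pyridyl member has the lower barrier.

How often such an estimate holds was counted on some computed cases of the class; for further cases it may hold less often.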